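`COCc1cc[c:3]([O:5][C:2](SC)=[S:4])cc1`

The bonds to be made and broken here are C3-S4 and C3-O5, in the reaction `COCc1cc[c:3]([O:5][C:2](SC)=[S:4])cc1>>COCc1cc[c:3]([S:4][C:2](SC)=[O:5])cc1`. C3-S4 forms and C3-O5 breaks. As drawn, from left to right, this step is a 1,3 shift of an aryl group from oxygen to sulfur in O-aryl thiono compounds. In the reactant, the ring carbon C3 is bonded to O5, O5 is bonded to C2, and C2 carries S4 by a double bond. C2 also bears the methylthio group, and the methoxymethyl group stands on the opposite side of the ring from C3. In the product, C3 is bonded to S4, S4 is bonded to C2, and C2 carries O5 by a double bond. So O5-C2 rises to a double bond and C2-S4 drops to a single bond.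

The saddle point and the minima on both sides were optimised at B3LYP-D3(BJ)/def2-SVP in the gas phase. Every other level in this account is a single point on those structures. How high does the saddle point stand above the reactant? How far does that number differ from level to level? And where does the product lie relative to the reactant?

For the numbers that come, unless something else is named, an energy here is an electronic energy at B3LYP-D3(BJ)/def2-SVP in the gas phase and a barrier is counted from the reactant at its lowest located minimum. Three of the other levels form a series with one functional and three basis sets, and the series opens with the basis set of the optimisation. For that opening member, in electronic energy in the gas phase, the change from B3LYP-D3(BJ)/def2-SVP to ωB97X-D/def2-SVP//B3LYP-D3(BJ)/def2-SVP raises the barrier, counted from the reactant at its lowest located minimum, by 4.3 kcal/mol. For its second member, in electronic energy in the gas phase, the change from B3LYP-D3(BJ)/def2-SVP to ωB97X-D/def2-TZVP//B3LYP-D3(BJ)/def2-SVP raises the barrier, counted from the reactant at its lowest located minimum, by 2.0 kcal/mol. For its third member, in electronic energy in the gas phase, the change from B3LYP-D3(BJ)/def2-SVP to ωB97X-D/6-311+G(d,p)//B3LYP-D3(BJ)/def2-SVP raises the barrier, counted from the reactant at its lowest located minimum, by 1.5 kcal/mol. The remaining level stands outside the series, with a functional and a basis set of its own: in electronic energy in the gas phase, the change from B3LYP-D3(BJ)/def2-SVP to M06-2X/6-31G(d)//B3LYP-D3(BJ)/def2-SVP raises the barrier, counted from the reactant at its lowest located minimum, by 5.1 kcal/mol.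

Now the barriers themselves, in the same sequence. The starting point is a barrier of 40.8 kcal/mol at B3LYP-D3(BJ)/def2-SVP in the gas phase, in electronic energy, above the reactant at its lowest located minimum. The series opens with a barrier of 45.1 kcal/mol at ωB97X-D/def2-SVP//B3LYP-D3(BJ)/def2-SVP in the gas phase, in electronic energy, above the reactant at its lowest located minimum. Its second member gives a barrier of 42.8 kcal/mol at ωB97X-D/def2-TZVP//B3LYP-D3(BJ)/def2-SVP in the gas phase, in electronic energy, above the reactant at its lowest located minimum. Its third member gives a barrier of 42.3 kcal/mol at ωB97X-D/6-311+G(d,p)//B3LYP-D3(BJ)/def2-SVP in the gas phase, in electronic energy, above the reactant at its lowest located minimum. The remaining level gives a barrier of 45.9 kcal/mol at M06-2X/6-31G(d)//B3LYP-D3(BJ)/def2-SVP in the gas phase, in electronic energy, above the reactant at its lowest located minimum.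

The same structures also place the product against the reactant. The calculation begins with a reaction energy of -13.2 kcal/mol at B3LYP-D3(BJ)/def2-SVP in the gas phase, in electronic energy, between the reactant and the product, each at its lowest located minimum. The series then supplies a reaction energy of -13.1 kcal/mol at ωB97X-D/def2-SVP//B3LYP-D3(BJ)/def2-SVP in the gas phase, in electronic energy, between the reactant and the product, each at its lowest located minimum. Next stands a reaction energy of -15.3 kcal/mol at ωB97X-D/def2-TZVP//B3LYP-D3(BJ)/def2-SVP in the gas phase, in electronic energy, between the reactant and the product, each at its lowest located minimum. The series closes with a reaction energy of -14.9 kcal/mol at ωB97X-D/6-311+G(d,p)//B3LYP-D3(BJ)/def2-SVP in the gas phase, in electronic energy, between the reactant and the product, each at its lowest located minimum. The remaining level gives a reaction energy of -11.4 kcal/mol at M06-2X/6-31G(d)//B3LYP-D3(BJ)/def2-SVP in the gas phase, in electronic energy, between the reactant and the product, each at its lowest located minimum.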